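Let us start at the reactant end of the path, where every bond is still as drawn in the two reactants. We put the whole step on the board: `COC(=O)[CH:7]=[N+:6]=[N-:5].C[C:4]#[C:8]C1OCCO1>>COC(=O)[C@@H:7]1[N:6]=[N:5][C:8](C2OCCO2)=[C:4]1C`. The step drawn here, read from left to right, is a 1,3-dipolar cycloaddition of a diazo compound to an alkyne.

Take the left side atom by atom. In `COC(=O)[CH:7]=[N+:6]=[N-:5]` the carbon C7 carries one hydrogen and the ester group, and it is doubly bonded to N6. N6 bears a formal positive charge, and the terminal atom N5 bears a formal negative charge. In `C[C:4]#[C:8]C1OCCO1` we have the triple bond C4-C8, with a methyl group on C4 and, on C8, a ring with two oxygen atoms.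

Now the right side, `COC(=O)[C@@H:7]1[N:6]=[N:5][C:8](C2OCCO2)=[C:4]1C`. Two bonds form, C7-C4 and N5-C8, and they close a ring of five atoms: C7, N6, N5, C8 and C4. C7-N6 drops to a single bond, and C4-C8 is a double bond on this side. The formal charges on N6 and N5 are gone from the drawing, and C7 now has four neighbours: its hydrogen, the ester group, N6 and C4. The methyl group stays on C4, and the ring with the two oxygen atoms stays on C8.

Two conventions go on the board at this point. Unless something else is named, an energy here is an electronic energy at B3LYP-D3(BJ)/def2-SVP in the gas phase and a barrier is counted from the complex of the two partners. Also, the bond orders are of Wiberg's kind, in the IAO basis.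

We follow the path from the reactant end. The path runs in one stage. Where on that path does the transition state lie? The transition state comes at 34% of the stretch of the path in which the bonds change. How high does it stand above the complex? The calculation gives a barrier of 26.0 kcal/mol in electronic energy above the complex of the two partners at B3LYP-D3(BJ)/def2-SVP in the gas phase. Beside it stands a barrier of 27.0 kcal/mol in electronic energy above the complex of the two partners at ωB97M-V/def2-TZVP//B3LYP-D3(BJ)/def2-SVP in the gas phase.

At the transition state the reacting atoms form a ring of five atoms, and the ester carbonyl group on C7 is s-trans, with its oxygen on the side of its bond to C7 away from the double bond C7-N6. How far have the two forming bonds come at that point? The two forming bonds have made 28% of their change in bond order at the transition state, on average: by that measure (under 40% early, over 60% late) it is early; where it lies on the way, in per cent of the stretch, is another measure.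

We look next at C7-C4 and N5-C8. 48% into the stretch of the path in which the bonds change, the electronic energy at B3LYP-D3(BJ)/def2-SVP in the gas phase stands at 23.0 kcal/mol above the complex of the two partners; C7-C4 is 2.11 Å long (bond order 0.49), N5-C8 is 2.06 Å long (0.48).

We stay with the same two bonds, C7-C4 and N5-C8. 97% into that stretch the energy stands at -22.0 kcal/mol; C7-C4 is 1.56 Å long (bond order 0.96), N5-C8 is 1.54 Å long (1.00).

Still, the path goes on beyond the point at 97% of that stretch: the energy there is still 14.1 kcal/mol above the minimum at the product end of the path. For the step as drawn we have a reaction energy that comes to -36.1 kcal/mol in electronic energy between the minima at the two ends of the path at B3LYP-D3(BJ)/def2-SVP in the gas phase.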